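How high is the barrier to joining these two molecules, and how far have the new bonds formed at the saddle point? A careful answer begins with the structures, and nothing can be said until they are on the table. The step as drawn is `Nc1nc(O)c2c(n1)n([C@@H]1O[C@@H](CO)[C@@H](O)[C@@H](O)[C@H]1O)c(=S)n2C[CH:2]=[CH2:8].C1CCC([C:6]#[N+:9][O-:3])CC1>>Nc1nc(O)c2c(n1)n([C@@H]1O[C@@H](CO)[C@@H](O)[C@@H](O)[C@H]1O)c(=S)n2C[C@@H:2]1[CH2:8][C:6](C2CCCCC2)=[N:9][O:3]1`.

As drawn, the step is a cycloaddition of a nitrile oxide to a terminal alkene.

What has to be known is which atoms meet and what they carry. In the substrate, C2 and C8 are the two carbons of the double bond. C8 is the terminal methylene end, and C2 carries one hydrogen and a methylene group that links it to a ring nitrogen of a fused ring system. That system bears a sugar ring on a second nitrogen, a sulfur on the carbon between these two nitrogens, and amino and hydroxyl groups. In the cyclohexyl nitrile oxide, C6 carries the cyclohexyl ring and is bonded to N9, which is bonded to O3.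

Two bonds form, C8-C6 and C2-O3, and the drawn structures show none breaking. C8-C2 becomes single, and C6-N9, drawn as a triple bond, drops to a double bond. The product holds a new five-membered ring.

The structures cannot say how far each new bond has formed at the transition state, nor whether charge has moved between the molecules. The geometry has to be examined. The calculation finds lengths of 2.13 Å for C8-C6 and 2.33 Å for C2-O3 in the transition structure. What are these distances to be measured against? The finished ring has C8-C6 measuring 1.51 Å at the path's product end and C2-O3 measuring 1.44 Å at the path's product end.

How much bonding do those distances carry? To answer that, note that charges and Wiberg bond orders are those of GFN2-xTB. The new bonds appear as C8-C6 with a bond order of 0.27 at the saddle and C2-O3 with a bond order of 0.18. What of the alkene bond and the two bonds of the nitrile oxide? Here the structure has C8-C2 with a bond order of 1.69, C6-N9 with a bond order of 2.10 and N9-O3 with a bond order of 1.35.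

Has either molecule handed charge to the other, and in which direction? The substrate has given up electron density at the saddle point, and the cyclohexyl nitrile oxide has taken up electron density at the saddle point.

One question from the opening remains open: what does this transition state cost?

The source of the coordinates and energies is OrbMol v2, a neural network potential. The potential approximates ωB97M-V with def2-TZVPD. Energies and geometries both include a correction from a small network trained on like steps at the potential's target DFT level. A note before any energy: barriers are counted from the isolated molecules, as gas-phase electronic energy. This step has an activation barrier of 6.3 kcal/mol. And where do the products lie? The step comes out with a reaction energy of -56.4 kcal/mol between the isolated, relaxed molecules of both sides. A single initial conformer lies behind the barrier. A hydrogen bond that is not drawn joins a hydroxyl hydrogen of the substrate to O3 at the start.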